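In `C[CH2:9][C:6](O)(O)[NH2:2]>>O[C:6](O)=[NH:2].C[CH3:9]` one bond has to be made, C9-H2, and two have to be broken, N2-H2 and C6-C9, while C6-N2 changes its order. A class means here the same pattern of bonds that form, break or change their order, between the same elements; its members are steps of two public data sets, computed anew. The reactant is a single neutral molecule, and as drawn it holds only single bonds and carries no formal charge on any atom. Its central carbon, C6, bears four groups: two hydroxyl groups, the amino group with its nitrogen N2, and an ethyl group attached through the methylene carbon C9. C6 carries no hydrogen. N2 bears two hydrogens, of which H2 is one, and C9 bears two hydrogens and the terminal methyl group. N2 and C9 are both attached to C6, and the hydrogen that C9 receives comes from the amino group of the same molecule, with no second reactant involved. The two hydroxyl groups stay on C6, and the bonds to their oxygens are untouched in this step. At the saddle point the reacting atoms C6, N2, H2 and C9 form a ring of four atoms. The step cleaves the one molecule into two products. In the first, C6-N2 rises to a double bond, leaving C6 with its two hydroxyl groups and N2 with one hydrogen. The second product is ethane, in which the new C9-H2 bond gives C9 three hydrogens beside its methyl group. Both barriers are electronic energies in the gas phase, counted from the minimum at the reactant end of the path, on geometries from B3LYP-D3(BJ)/def2-SVP. Between M06-2X/def2-TZVP and ωB97M-V/def2-TZVP this step's barrier moves by -0.9 kcal/mol: from 94.8 kcal/mol to 93.9 kcal/mol. Of its class 175 steps are computed alike: for them that move has a median of -0.5 kcal/mol, and eight of ten lie between -2.0 kcal/mol and +0.7 kcal/mol: this step lies inside that span. A small median move, -0.5 kcal/mol: what counts on a next step of this class computed alike is the allowance, 1.5 kcal/mol around the barrier at M06-2X/def2-TZVP with the median added: it held in eight of ten or more of these steps. This step's own sum, 94.3 kcal/mol, misses its barrier at ωB97M-V/def2-TZVP by 0.4 kcal/mol: within the allowance; with nothing added the two barriers lie 0.9 kcal/mol apart; this step is one of the 175 steps counted.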